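Take the groups on the reacting atoms just as you find them in the drawing: `CC(=O)[N-:2][N+:7](C)=[CH2:3].C1CC1[CH:6]=[CH2:5]>>CC(=O)[N:2]1[N:7](C)[CH2:3][CH2:5][C@@H:6]1C1CC1`. The step drawn here, read from left to right, is a 1,3-dipolar cycloaddition of an azomethine imine to an alkene.

What does the left-hand molecule carry? N2 bears an acetyl group and a formal negative charge. Its neighbour N7 bears a methyl group and a formal positive charge, and N7 is double-bonded to C3. C3 is a methylene end, with two hydrogens and no other group.

And the alkene? C5 is also a methylene end, with two hydrogens. C6 carries one hydrogen and a cyclopropyl group. That group is a three-membered carbon ring, and the drawing keeps it intact on both sides of the arrow.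

Which atoms meet? Read the labels across the arrow. Two bonds form: C3-C5 joins the methylene end of one molecule to the methylene end of the other, and N2-C6 joins the nitrogen with the acetyl group to the carbon with the cyclopropyl group. No bond breaks in the drawing. C3-N7 drops to a single bond, and C5-C6 drops to a single bond. What about the nitrogen-nitrogen bond? It is drawn single on both sides of the arrow.

What is new in the product? You now have a five-membered ring of N2, N7, C3, C5 and C6, with the two nitrogens side by side in it. Neither nitrogen now bears a formal charge. C3 and C5 are ring methylene groups, and C6 is a stereocentre, drawn as one configuration, with its hydrogen and its cyclopropyl group.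

Counted from the separated molecules: electronic energies, gas phase, geometries from B3LYP-D3(BJ)/def2-SVP throughout. Between B3LYP/def2-SVP and B3LYP-D3(BJ)/def2-SVP this step's barrier moves by -9.1 kcal/mol: from 13.8 kcal/mol to 4.7 kcal/mol. Of its class 95 steps are computed alike: for them that move has a median of -9.6 kcal/mol, and eight of ten lie between -10.3 kcal/mol and -8.2 kcal/mol: this step lies inside that span. For a next step of this class computed alike: add the class's median to the barrier at B3LYP/def2-SVP and allow for 1.4 kcal/mol: so near the sum came to the barrier at B3LYP-D3(BJ)/def2-SVP in eight of ten or more of these steps. This step's own sum, 4.2 kcal/mol, misses its barrier at B3LYP-D3(BJ)/def2-SVP by 0.5 kcal/mol: within the allowance.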